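Question: for the reaction `COc1ccc([CH:7]=[N+:2]=[N-:9])cc1.C[C:4]#[C:6]Br>>COc1ccc([C@@H:7]2[N:2]=[N:9][C:6](Br)=[C:4]2C)cc1`, how high is the barrier and what does the transition state look like?

The forecaster thought that the diazo carbon C7 would be the nucleophilic end of the dipole. It reasoned that the para-methoxyphenyl group would push electron density toward that carbon. The same conjugation was thought to stabilise the dipole in its ground state and to make it less eager to pyramidalise. On the alkyne side the forecaster judged that the bromine on C6 would withdraw inductively and leave C4 as the better site for attack. The methyl group on C4 was thought to be a mild donor. The forecaster concluded that C7 would bond to C4 with N9 trailing toward the bromine-bearing C6. At the transition state C7-C4 should therefore be fairly short and N9-C6 considerably longer. The forecaster assumed that the addition would release a great deal of energy and that both reactants would distort only modestly. From this it inferred an early transition state. The forecaster expected a barrier typical of a dipolar cycloaddition to a moderately activated alkyne. That value should be raised slightly by the stabilised dipole and by the nonpolar internal alkyne.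

Now the answer. Partner A is `COc1ccc([CH:7]=[N+:2]=[N-:9])cc1`, which bears N2, C7 and N9, and partner B is `C[C:4]#[C:6]Br`, which bears C4 and C6. Two bonds form, C7-C4 and N9-C6, and they close a ring of five atoms. C4-C6 drops to a double bond and C7-N2 drops to a single bond. Bromine stays on C6, the methyl group stays on C4, and the aryl ring stays on C7. The path runs in one stage, and the saddle point carries a single imaginary frequency of 427i cm-1.

The geometry of that saddle point comes first. The optimised structure has C7-C4 measuring 2.33 Å at the transition state; the forecast of 2.30 Å for C7-C4 is 0.03 Å shorter than the calculated value and counts as a hit. Its second forming bond is N9-C6 measuring 2.28 Å. The forecast of 2.65 Å for N9-C6 is 0.37 Å longer than the calculated value. For comparison, the closed ring has C7-C4 measuring 1.51 Å at the product end of the path and N9-C6 measuring 1.43 Å.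

How far have the bonds come at this point? The bond orders are of Wiberg's kind, in the IAO basis and the charges are IAO charges, at B3LYP-D3(BJ)/def2-SVP. The bond order of C7-C4 at the transition state, 0.25, and that of N9-C6, 0.25, are about the same. Among the bonds already present in the reactants, the calculation has C7-N2 with a bond order of 1.28 at the transition state, C4-C6 with a bond order of 2.49 and N2-N9 with a bond order of 2.29. C7-C4 stands at 26% of its change in bond order, and N9-C6 stands at 23% of its change in bond order. On average the two forming bonds stand at 24% of their change in bond order. The blind forecast that the transition state would be early holds: this is an early transition state.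

Charge passes between the two molecules in the same step: partner A has given up 0.13 e of charge at the transition state, and partner B has taken up 0.13 e of charge at the transition state. The diazo carbon shows C7 with a charge of -0.23 e at the reactant end of the path and C7 with a charge of -0.13 e at the transition state. On the orbital side, the gap from the HOMO of partner A to the LUMO of partner B at B3LYP-D3(BJ)/def2-SVP, 5.5 eV, and the gap from the HOMO of partner B to the LUMO of partner A at B3LYP-D3(BJ)/def2-SVP, 5.4 eV, are about the same.

That leaves the energies. The level is ωB97M-V/def2-TZVP//B3LYP-D3(BJ)/def2-SVP in the gas phase and the energies are given in electronic energy, unless something else is named; a barrier is counted from the separated molecules. The overall change is a reaction energy in electronic energy between the separate, relaxed molecules of the two sides at ωB97M-V/def2-TZVP//B3LYP-D3(BJ)/def2-SVP in the gas phase that comes to -58.6 kcal/mol. The cost of reaching the saddle point splits into its parts: the 15.2 kcal/mol of electronic energy to distort partner A, the 12.5 kcal/mol of electronic energy to distort partner B and the electronic interaction energy of -14.6 kcal/mol between them add up to the barrier of 13.1 kcal/mol in electronic energy above the separated molecules at B3LYP-D3(BJ)/def2-SVP in the gas phase. Going from the gas phase to the SMD (solvation model based on density) continuum model of acetonitrile at B3LYP-D3(BJ)/def2-SVP, in electronic energy, moves the barrier, counted from the separated molecules, by 0.1 kcal/mol, which counts as about the same. Going from the gas phase to the SMD (solvation model based on density) continuum model of toluene at B3LYP-D3(BJ)/def2-SVP, in electronic energy, moves the barrier, counted from the separated molecules, by 0.4 kcal/mol, which counts as about the same. The height of the barrier itself depends on the functional and basis set: with the saddle point and the minima on both sides kept as optimised at B3LYP-D3(BJ)/def2-SVP, the barrier in electronic energy above the separated molecules in the gas phase comes to 13.1 kcal/mol at B3LYP-D3(BJ)/def2-SVP, 19.1 kcal/mol at B3LYP/6-31G(d), 18.6 kcal/mol at M06-2X/def2-TZVP, 14.4 kcal/mol at PBE0-D3(BJ)/def2-TZVP and 16.3 kcal/mol at ωB97M-V/def2-TZVP. The blind forecast of 16.0 kcal/mol for the barrier in electronic energy above the separated molecules at ωB97M-V/def2-TZVP//B3LYP-D3(BJ)/def2-SVP in the gas phase lies 0.3 kcal/mol under the calculated value and counts as a hit.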